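Question: what barrier does the step `c1ccc([C:6]2=[CH:9]C[CH:1]=[CH:3]2)cc1.CC(=O)[C:5]#[CH:7]>>CC(=O)[C:5]1=[CH:7][C@H:1]2C[C@@H:9]1[C:6](c1ccccc1)=[CH:3]2` have at each level of theory applied to one set of optimised structures?

Answer: two bonds have to be made, C1-C7 and C9-C5, and no bond is broken outright. In the five-membered ring of the phenyl compound, C9 and C1 are the two ring carbons joined through the methylene carbon, and C6 bears the phenyl group. The alkyne carries the acetyl group on C5 and hydrogen on C7. As the structures are drawn, C3-C6 rises to a double bond, C1-C3 and C6-C9 each drop to a single bond, and C7-C5 drops to a double bond. The methylene carbon ends up as the bridge between C1 and C9 in the bicyclic product. At the saddle point, the reacting atoms form a ring of six atoms.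

As drawn, from left to right, this step is a Diels-Alder reaction with an alkyne as the dienophile. Turning an acyl group about its bond to the alkyne carbon can give more than one saddle point, and only one of them is given here, so its barrier is not shown to be the lowest; in a check of twelve reactions of ester and ketone alkynes (b3lyp-d3bj with def2-svp, three starts each, one group turned) two or three were found, the next about as high as the lowest on ten.

The saddle point and the minima on both sides were optimised at B3LYP-D3(BJ)/def2-SVP in the gas phase, and each other level here is a single point on those structures. How high is the barrier at the level of the optimisation? What do the single points give for this saddle point? What reaction energy goes with each level? And how large is each shift against the level of the optimisation?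

For the numbers, unless something else is named, an energy here is an electronic energy at B3LYP-D3(BJ)/def2-SVP in the gas phase and a barrier is counted from the separated molecules. The calculation starts from a barrier of 8.0 kcal/mol at B3LYP-D3(BJ)/def2-SVP in the gas phase, in electronic energy, above the separated molecules. The first single point yields a barrier of 18.1 kcal/mol at B3LYP/def2-SVP//B3LYP-D3(BJ)/def2-SVP in the gas phase, in electronic energy, above the separated molecules. The second yields a barrier of 14.1 kcal/mol at M06-2X/def2-TZVP//B3LYP-D3(BJ)/def2-SVP in the gas phase, in electronic energy, above the separated molecules. The third yields a barrier of 13.3 kcal/mol at ωB97X-D/6-311+G(d,p)//B3LYP-D3(BJ)/def2-SVP in the gas phase, in electronic energy, above the separated molecules.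

Now the reaction energies, taken in the same order. The optimised minima give a -45.6 kcal/mol reaction energy at B3LYP-D3(BJ)/def2-SVP in the gas phase, in electronic energy, between the separate, relaxed molecules of the two sides. The first single points yield a -36.8 kcal/mol reaction energy at B3LYP/def2-SVP//B3LYP-D3(BJ)/def2-SVP in the gas phase, in electronic energy, between the separate, relaxed molecules of the two sides. The second set yields a -40.2 kcal/mol reaction energy at M06-2X/def2-TZVP//B3LYP-D3(BJ)/def2-SVP in the gas phase, in electronic energy, between the separate, relaxed molecules of the two sides. The third set yields a -44.7 kcal/mol reaction energy at ωB97X-D/6-311+G(d,p)//B3LYP-D3(BJ)/def2-SVP in the gas phase, in electronic energy, between the separate, relaxed molecules of the two sides.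

That leaves the shifts of the barrier, level by level. For the first single point, set against B3LYP-D3(BJ)/def2-SVP, B3LYP/def2-SVP//B3LYP-D3(BJ)/def2-SVP raises the barrier, counted from the separated molecules, by 10.1 kcal/mol; both barriers are in electronic energy in the gas phase. For the second, set against B3LYP-D3(BJ)/def2-SVP, M06-2X/def2-TZVP//B3LYP-D3(BJ)/def2-SVP raises the barrier, counted from the separated molecules, by 6.1 kcal/mol; both barriers are in electronic energy in the gas phase. For the third, set against B3LYP-D3(BJ)/def2-SVP, ωB97X-D/6-311+G(d,p)//B3LYP-D3(BJ)/def2-SVP raises the barrier, counted from the separated molecules, by 5.3 kcal/mol; both barriers are in electronic energy in the gas phase.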